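The molecule is a central carbon that carries two amino groups, a methyl group and a hydroxylamino group, and it splits into a hydroxyguanidine and methane: `N[C:5](N)([NH:6]O)[CH3:7]>>N[C:5](N)=[N:6]O.[CH4:7]`. In the drawing C7-H6 forms, while N6-H6 and C5-C7 break. The reacting atoms close a ring of four atoms at the transition state.

The product end of the path is one complex in which the product molecules lie side by side.

In the order reactant end of the path, transition state, product end, the bonds that change have these Wiberg orders (IAO basis, at B3LYP-D3(BJ)/def2-SVP): C7-H6 0.00, 0.19, 0.97; N6-H6 0.92, 0.65, 0.00; C5-C7 0.98, 0.15, 0.00; C5-N6 0.95, 1.12, 1.65.

C5-C7 is the bond from the central carbon to the methyl group, and C7-H6 joins that methyl carbon to the hydrogen of the hydroxylamino nitrogen. In the calculation, at the transition state C5-C7, which breaks, has gone through 85% of its change in bond order, the most among the bonds that form or break, and C7-H6, which forms, through 20%, the least.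

Over the bonds that form or break (C7-H6, N6-H6 and C5-C7), and not over those that only change their order, the synchronicity at the transition state comes to 0.55; at 1 all of them would have gone through the same share of their change in bond order.

In the mode that belongs to the single imaginary frequency of 1145i cm-1 at the transition state, C7-H6 has the largest share of the stretching of the three forming and breaking bonds: 73%.

In e, and once more in the order reactant end of the path, transition state, product end, the named atoms bear these IAO charges, at B3LYP-D3(BJ)/def2-SVP: H6 0.24, 0.27, 0.14; N6 -0.26, -0.26, -0.27; C5 0.33, 0.46, 0.34; C7 -0.40, -0.88, -0.54.

C7 is the carbon of the departing methyl group, and C5 is the central carbon that keeps both amino groups and the nitrogen N6 beside it. The computed charges show that at the transition state C7 is more negative than at the reactant end of the path, by 0.48 e, and than at the product end, by 0.34 e; at the transition state C5 is more positive than at the reactant end of the path, by 0.13 e, and than at the product end, by 0.12 e.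

Added up over the changing bonds that end at one atom, the Wiberg orders at the reactant end of the path, at the transition state and at the product end come to: C7 (C7-H6 and C5-C7): 0.98, 0.34, 0.97, lowest at the transition state; C5 (C5-C7 and C5-N6): 1.93, 1.27, 1.65, lowest at the transition state.

Of every 100 named atoms, in the steps computed for this set as this one was, that have two or more changing bonds and are more negative at the transition state than at either end of the path, the sum of these bonds' orders is lowest at the transition state, by 0.10 or more against both ends, in 95, neither lowest nor highest by that much in 5, and highest in 0; C7 is one of the 95 with the lowest sum at the transition state.

For the release of methane from the central carbon C5 the calculation finds a barrier of 76.6 kcal/mol in electronic energy above the minimum at the reactant end of the path at ωB97M-V/def2-TZVP//B3LYP-D3(BJ)/def2-SVP in the gas phase.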